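`[BH3-:8][NH3+:7].Fc1ccc([C:4](C2CC2)=[O:3])cc1`

The carbonyl carbon C4 of the ketone `Fc1ccc([C:4](C2CC2)=[O:3])cc1` bears O3, a cyclopropyl ring and a phenyl ring with fluorine para to C4. The amine borane `[BH3-:8][NH3+:7]` has B8 bonded to N7: B8 bears three hydrogens, H8 among them, and a formal negative charge, while N7 bears three hydrogens, H7 among them, and a formal positive charge. The reaction as drawn is `[BH3-:8][NH3+:7].Fc1ccc([C:4](C2CC2)=[O:3])cc1>>[BH2:8][NH2:7].Fc1ccc([C@H:4](C2CC2)[OH:3])cc1`. As drawn, from left to right, this step is a transfer of two hydrogens from an amine borane to a carbonyl group. Two bonds break and two form. At boron, B8-H8 breaks and H8-C4 forms, which carries H8 from B8 to the carbonyl carbon. At nitrogen, H7-N7 breaks and H7-O3 forms, which carries H7 from N7 to the carbonyl oxygen. C4-O3 drops to a single bond. In the alcohol `[OH:3][C@H:4](c1ccc(F)cc1)C1CC1`, C4 is a stereocentre that now bears the former H8, and O3 bears the former H7. The other product, `[BH2:8][NH2:7]`, has two hydrogens on B8, two on N7, and no formal charge on either atom. The two barriers are taken from the separated molecules; one level serves throughout, B3LYP-D3(BJ)/def2-SVP in the gas phase, for geometries and harmonic frequencies too; in this class two molecules meet at the saddle point. Vibrations keep half a quantum each even at absolute zero: the zero-point energy; its change on the way to the saddle point goes into the barrier. In electronic energy the barrier is 3.7 kcal/mol, with zero-point energy 2.3 kcal/mol: this step's correction comes to -1.4 kcal/mol. Four in five of 39 counted steps of the class show a correction from -1.5 kcal/mol to -0.5 kcal/mol, median -1.1 kcal/mol; this step's correction lies inside that range. The rule to carry over: electronic barrier less 1.1 kcal/mol gives the barrier with zero-point energy, within 0.6 kcal/mol for at least four in five counted steps. Checked on this step itself: 2.6 kcal/mol from the rule, 2.3 kcal/mol from the calculation, a distance of 0.3 kcal/mol, inside the margin.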